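What actually happens, bond by bond, when this reaction runs: `C=C/[CH:7]=[N+:8](/C)[O-:5].FC(F)[C:6]1=[CH:9]CCC1>>C=C[C@@H:7]1[N:8](C)[O:5][C@H:9]2CCC[C@@:6]12C(F)F`?

Let's begin with the bonds that have to be made and broken. Two bonds form: C7-C6 and O5-C9. C7-N8 drops to a single bond, and C6-C9 drops to a single bond. No bond is drawn as breaking outright: N8 and O5 stay joined from one side of the arrow to the other.

Now read the two partners slowly. In the left-hand molecule, C7 carries a vinyl group and a hydrogen and is double-bonded to N8. N8 carries a methyl group and the positive formal charge, and O5 carries the negative one. In the second molecule, C6 and C9 are the double-bonded pair inside a carbocycle of five atoms. C6 also carries the difluoromethyl group, and C9 carries a hydrogen. On the right of the arrow the formal charges are gone. C7, N8, O5, C9 and C6 make up a new ring of five atoms, and that ring shares C6-C9 with the carbocycle. C6 now has four carbon neighbours. The vinyl group on C7 and the methyl group on N8 are still there, as drawn.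

As drawn, from left to right, this step is a 1,3-dipolar cycloaddition of a nitrone to an alkene. The ring that holds the reacting double bond sits under the dipole's middle atom, and the group on that ring's reacting carbon points away from that atom.

With the structures in view, we can walk along the path, one atom pair at a time. Two conventions will help you read what comes. To begin with, unless something else is named, an energy here is an electronic energy at B3LYP-D3(BJ)/def2-SVP in the gas phase and a barrier is counted from the complex of the two partners. In the same way, the charges are IAO charges and the bond orders are of Wiberg's kind, in the IAO basis.

Put your eye on C7-C6 and O5-C9: 3% of the way along the stretch of the path in which the bonds change, the electronic energy at B3LYP-D3(BJ)/def2-SVP in the gas phase lies 9.9 kcal/mol above the complex of the two partners; C7-C6 measures 2.81 Å (bond order 0.04), O5-C9 measures 2.49 Å (0.07).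

Where does the transition state lie? The transition state is reached at 54% of the stretch of the path in which the bonds change.

How high is the transition state? It comes to a barrier of 23.1 kcal/mol in electronic energy above the complex of the two partners at B3LYP-D3(BJ)/def2-SVP in the gas phase. Beside it stands a barrier of 25.7 kcal/mol in electronic energy above the complex of the two partners at ωB97M-V/def2-TZVP//B3LYP-D3(BJ)/def2-SVP in the gas phase.

How far have C7-C6 and O5-C9 come at the transition state? The two forming bonds have made 43% of their change in bond order at the transition state, on average: by that measure (under 40% early, over 60% late) it is central; where it lies on the way, in per cent of the stretch, is another measure. Along the path the bonds change in one stage.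

Turn back to C7-C6 and O5-C9: 97% of the way along the stretch of the path in which the bonds change, the electronic energy at B3LYP-D3(BJ)/def2-SVP in the gas phase lies 1.1 kcal/mol below the complex of the two partners; C7-C6 measures 1.70 Å (bond order 0.87), O5-C9 measures 1.53 Å (0.88). From the point at 97% of that stretch the energy has 10.6 kcal/mol yet to fall to the minimum at the product end of the path. The calculation gives a -11.7 kcal/mol reaction energy in electronic energy between the minima at the two ends of the path at B3LYP-D3(BJ)/def2-SVP in the gas phase.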